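In `C[CH:1]=[C:4]=O.C1C[CH:6]=[CH:3]1>>C[C@H:1]1[C:4](=O)[C@H:3]2CC[C@@H:6]12`, C1 of the ketene `C[CH:1]=[C:4]=O` carries a methyl group and one hydrogen, and C4 carries the oxygen. C3 and C6, the two alkene carbons of `[CH:6]1=[CH:3]CC1`, each carry one hydrogen and a ring methylene group. As drawn, from left to right, this step is a [2+2] cycloaddition of a ketene with an alkene to a cyclobutanone. On the left stand two separate molecules: the ketene, with C1-C4 as a double bond next to the carbon-oxygen double bond, and cyclobutene, with C3-C6 as its one double bond. On the right stands one molecule, `C[C@H:1]1[C:4](=O)[C@H:3]2CC[C@H:6]21`, built of two four-membered rings that share one bond. Two bonds form, C1-C6 and C4-C3. C1-C4 drops to a single bond, and C3-C6 drops to a single bond. C3-C6 is the shared bond of the two rings. In the product, C4 is a carbonyl carbon bonded to C1 and C3, and C1, C3 and C6 are stereocentres. The energies are electronic, in the gas phase; both levels are run on one set of geometries, from B3LYP-D3(BJ)/def2-SVP; a reaction energy is the difference between the separate, relaxed molecules of the two sides. For this step the calculation gives a reaction energy of -29.0 kcal/mol at M06-2X/def2-TZVP and of -32.2 kcal/mol at ωB97M-V/def2-TZVP: the reaction energy shifts by -3.2 kcal/mol. For this class (85 counted steps), the same change of level shifts the reaction energy by -2.9 kcal/mol in the median, by -3.6 kcal/mol to -2.5 kcal/mol in eight of ten; among those counted, this step lies inside that span. For a further step in this class, the reaction energy at ωB97M-V/def2-TZVP is estimated as the one at M06-2X/def2-TZVP less 2.9 kcal/mol, give or take 0.7 kcal/mol, that span's farthest reach from its median; the margin is on the shift between the two levels alone, not on how accurate either level is. For this step the rule yields -29.0 kcal/mol less 2.9 kcal/mol, that is -31.9 kcal/mol, against -32.2 kcal/mol at ωB97M-V/def2-TZVP, a gap of 0.3 kcal/mol, inside the margin.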